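Notes to self on the formaldehyde extrusion from `[H]/N=C(/C)OCC#C`. What the forecaster could see: the drawn structures, the list of changing bonds, and the method to be used. What it could not see: any number of the calculation.

The drawn reaction is `[H]/N=[C:4](/C)[O:3][CH2:6][C:5]#C>>[O:3]=[CH2:6].[H]/N=[C:4](/C)[C:5]#C`. In the reactant O3 sits between C4 and the methylene carbon C6, and C6 carries the alkynyl carbon C5. In the products, `[CH2:6]=[O:3]` and `[H]/N=[C:4](/C)[C:5]#C`, C5 is bonded to C4. Reading the change off the drawings: C4-C5 forms, C6-C5 breaks, C4-O3 breaks, and C6-O3 rises to a double bond. The reacting atoms C4, O3, C6 and C5 form a ring of four atoms at the transition state.

Now the forecaster's reasoning, kept brief. The forecaster argued that a four-centre arrangement is electronically unfavourable, so the barrier should be high. It reasoned that two strong sigma bonds have to be given up and that they would be only partly compensated at the transition state. The forecaster thought that some features would help: the compact alkynyl carbon could bridge C6 and C4, C4 could accept the incoming carbon with nitrogen taking up charge, and the oxygen lone pair could help build the carbonyl. On geometry, the forecaster pictured C5 attacking C4 with C6-C5 substantially stretched. It expected C4-O3 to be stretched to a smaller degree, because C4 was thought to be able to become quasi-tetrahedral while nitrogen carried the charge. The forecaster concluded that strongly stretched breaking bonds should put the transition state on the product side of the middle, and its guess was late.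

The energies are electronic energies at B3LYP-D3/TZVP in the gas phase, each side as the set optimised it, each molecule on its own: the energies and the saddle point come from the RGD1 data set, which assigned the saddle point to this reaction with a trained classifier and reports no path followed from it at a DFT level. Ours are the bond orders (Wiberg, IAO basis) and the IAO charges, at B3LYP-D3(BJ)/def2-SVP on the set's geometries.

Geometry comes up before energies. For the migrating carbon, the optimised saddle point has C4-C5 measuring 1.94 Å at the transition state. The bond that C5 gives up comes next, and the same structure has C6-C5 measuring 1.64 Å. On that length: the forecast of 2.05 Å for C6-C5 is 0.41 Å longer than the calculated value. Bond orders for these two contacts: the saddle point shows C4-C5 with a bond order of 0.39 and C6-C5 with a bond order of 0.76.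

Next the carbon-oxygen bond of the imidate. The calculation finds C4-O3 measuring 2.19 Å. The forecast of 1.75 Å for C4-O3 is 0.44 Å shorter than the calculated value. Its Wiberg value is worth noting beside the one for the methylene side: the bond order of C6-C5 at the transition state, 0.76, is larger than that of C4-O3, 0.24. The carbonyl in the making appears as C6-O3 with a bond order of 1.27 at the transition state.

Now the energies. Computed for the overall change is a reaction energy of 21.8 kcal/mol. The back reaction has a reverse barrier above the separate products that comes to 61.3 kcal/mol. In the forward direction there is an 83.2 kcal/mol barrier above the reactant. As for the height: the blind forecast of 85.0 kcal/mol for the barrier lies 1.8 kcal/mol over the calculated value and counts as a hit.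

How far has each bond come at the saddle point? In shares of bond-order change: C4-O3 has made 76% of its change in bond order at the transition state, C4-C5 has made 37% of its change in bond order, and C6-C5 has made 28% of its change in bond order. Two pairwise statements go with this: at the transition state, C4-O3 is further along than C4-C5, and at the transition state, C4-O3 is further along than C6-C5. Averaged, the three forming and breaking bonds have made 47% of their change in bond order on average at the transition state. Regarding the position of the transition state, the blind forecast that the transition state would be late does not hold: the transition state is central.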